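A: How high is the barrier of this azide step, and what should I allow for on the next step of its kind?

B: Start from the drawing, `c1ccc(O/[CH:5]=[CH:4]\[CH2:7][N:3]=[N+:2]=[N-:1])cc1>>c1ccc(O[C@@H:5]([N:1]=[N+:2]=[N-:3])[CH:4]=[CH2:7])cc1`. On the left, C5 carries a phenoxy group and one hydrogen and stands in a carbon-carbon double bond with C4. C4 bears one hydrogen and the methylene carbon C7. C7 holds the azide group through N3, with N2 at its centre and N1, drawn with the formal negative charge, at its open end. The step drawn here, read from left to right, is a [3,3]-sigmatropic shift of an allylic azide (Winstein rearrangement). The new bond N1-C5 forms, and N3-C7 breaks. Between the carbons, C4-C5 drops to a single bond and C7-C4 rises to a double bond. The product has a vinyl group on C5, with C7 as its methylene end. C5 is a stereocentre as drawn and now bears the azide group through N1, beside its phenoxy group and hydrogen. N3 is now the open end of the azide group and carries the formal negative charge. Electronic energies in the gas phase, barriers from the reactant at its lowest located minimum; both levels on geometries from B3LYP-D3(BJ)/def2-SVP. This step's barrier reads 23.0 kcal/mol at B3LYP-D3(BJ)/def2-SVP and 25.9 kcal/mol at ωB97M-V/def2-TZVP, a move by +2.9 kcal/mol. Computed alike, 141 steps of its class show a median move of +2.3 kcal/mol; eight of ten moves range from +1.5 kcal/mol to +3.1 kcal/mol: this step lies inside that span. The class's median added to the barrier at B3LYP-D3(BJ)/def2-SVP estimates the barrier at ωB97M-V/def2-TZVP for a next step computed alike, 0.8 kcal/mol being the allowance: eight of ten or more of the counted steps lay inside. If nothing is added, this step's barrier at B3LYP-D3(BJ)/def2-SVP is 2.9 kcal/mol off the one at ωB97M-V/def2-TZVP; once the median is added the distance is 0.6 kcal/mol (the sum: 25.3 kcal/mol): within the allowance. This step is itself among the 141 steps counted.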